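Faced with `c1(Br)ccccc1C(=O)N[c:2]1[cH:9][c:7]2cc([nH]c2nc1)CNC(C)(C)C.[CH3:3]>>[C:2]1([C@H:9]([C:7]2C=C(NC2=NC=1)CNC(C)(C)C)[CH3:3])NC(c1ccccc1Br)=O`, the forecaster thought of the methyl radical as small and nearly neutral in polarity. The change drawn is an addition of a small carbon radical to a ring carbon of a six-membered aromatic ring. What can be read off the drawing? The six-membered ring under attack holds one nitrogen and is fused to a five-membered ring that holds the other ring nitrogen. C9 carries a hydrogen and stands between C7 and C2, and C2 bears the amide nitrogen. As drawn, C9-C3 forms, while C7-C9 and C9-C2 each drop to a single bond. In the product, C9 bears both its hydrogen and the methyl carbon C3.

What would decide the height of the barrier? The forecaster reasoned that the fused bicycle should lower the electronic part, since the adduct radical would be spread over more atoms than a simple ring radical. The ring nitrogen was thought to make the pyridine portion a slightly better acceptor. The forecaster argued that C9 carried only hydrogen, and that the amide nitrogen on C2 should hinder the attack only mildly. Would the electronic part be the whole cost? The forecaster reasoned that joining two molecules should cost translational and rotational entropy, and that new low-frequency modes should recover only part of it. It concluded that the free-energy barrier should stand clearly above the electronic one.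

And how far should the new bond have formed at the saddle point? The forecaster expected the step to release energy, though not strongly, because the ring should lose its aromatic character. It inferred that the transition state should be early, and that C9-C3 should be long there.

Before any of this can be checked, the terms have to be fixed: the measure is gas-phase free energy (low modes after Grimme, 298 K, 1 atm), from the separated molecules. The source of energies and coordinates is OrbMol v2, which is a neural network potential.

How high is the step, then? The computation shows a barrier of 17.1 kcal/mol. The blind forecast of 16.0 kcal/mol for the barrier turned out 1.1 kcal/mol too low. What is the balance between the two sides? It comes to a -10.4 kcal/mol reaction energy, between the separate, relaxed molecules of both sides. One initial conformer underlies the barrier.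

Next, what has to be known about the two ring bonds at C9? The reactant has C7-C9 at 1.39 Å in the path's first minimum and a C9-C2 distance of 1.39 Å in the path's first minimum. The transition state shows C7-C9 at 1.41 Å in the transition state and a C9-C2 distance of 1.41 Å at the saddle point. The product has a C7-C9 length of 1.49 Å at the path's product end and a C9-C2 distance of 1.51 Å at the product end, along with C9-C3 of length 1.54 Å at the end of the path. What remains is the new bond at the saddle point, where the computed structure shows a C9-C3 distance of 2.25 Å in the transition state. The guess of 2.30 Å for C9-C3 came out 0.05 Å too long. The potential imitates ωB97M-V with def2-TZVPD. A shift fitted to DFT on steps of this kind raised the energy of the separated reactants by four tenths of a kcal/mol.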